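Bonds to make and break in `C[C@@:10]12[N:9]=[N:1][C@@H:6]([N:4]=[N:2]1)[C:5](CO)=[C:3]2C>>C[c:10]1[n:9][n:1][cH:6][c:5](CO)[c:3]1C.[N:4]#[N:2]`: C10-N2 and N4-C6 break, and no bond forms between atoms that start apart. The step drawn here, read from left to right, is a retro-Diels-Alder loss of dinitrogen from the bicyclic adduct of an azine and an alkyne. Note to self on the reactant, `C[C:3]1=[C:5](CO)[C@H:6]2[N:1]=[N:9][C@:10]1(C)[N:2]=[N:4]2`: two bridgehead atoms, C10 and C6, are joined by three bridges of two atoms each, N9 and N1, N2 and N4, C3 and C5, and each bridge is drawn with a double bond. Any two bridges close a six-membered ring with the bridgeheads. C10 carries a methyl group and C6 a hydrogen; on the carbon bridge, C3 carries a methyl group and C5 a hydroxymethyl group. With C10-N2 and N4-C6 gone, the N2-N4 bridge leaves as `[N:4]#[N:2]`, and N2-N4 rises to a triple bond. The other piece is `C[c:10]1[n:9][n:1][cH:6][c:5](CO)[c:3]1C`, whose new feature is a pyridazine ring: C10-N9, C10-C3, C6-N1 and C6-C5 start as single bonds and gain double-bond character, while N1-N9 and C3-C5 start as double bonds and end as bonds of that ring. C10 now has two ring neighbours and its methyl group, C6 two ring neighbours and its hydrogen. Measured from the reactant at its lowest located minimum, the two barriers share one level, B3LYP-D3(BJ)/def2-SVP, which also gave geometries and harmonic frequencies; the gas counts as ideal, 1 atm, 298.15 K; in this class one molecule passes through the saddle point. The Gibbs free energy of activation is the electronic barrier plus the changes in zero-point energy and thermal enthalpy, plus the entropy term, which is minus the temperature times the change in entropy. The correction of -0.9 kcal/mol carries this step's electronic barrier, 2.0 kcal/mol, to the barrier in free energy, 1.1 kcal/mol. 53 of this class's steps give a median correction of -0.8 kcal/mol; their middle four fifths span -1.0 kcal/mol to -0.7 kcal/mol; the step told here lies inside that range. With only the electronic barrier of a further step in hand: take off 0.8 kcal/mol, keep 0.2 kcal/mol as margin; at least four of five counted steps lay inside. For this step the median correction gives 1.2 kcal/mol, the computed barrier 1.1 kcal/mol: a gap of 0.1 kcal/mol, inside the margin.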